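Start at the reactant end of the path, with every bond as drawn in this reaction: `[CH:9]#[N+:3][NH-:2].C[C:8](C)=[CH:6]Oc1ccccc1>>C[C:8]1(C)[CH:9]=[N:3][NH:2][C@H:6]1Oc1ccccc1`. The step drawn here, read from left to right, is a 1,3-dipolar cycloaddition of a nitrile imine to an alkene.

The small partner, `[CH:9]#[N+:3][NH-:2]`, is a chain of three heavy atoms. C9 carries one hydrogen and is drawn with a triple bond to N3, N3 bears the formal plus charge, and N2 at the other end bears the formal minus charge and one hydrogen. The other partner, `C[C:8](C)=[CH:6]Oc1ccccc1`, has its double bond between C8 and C6. C8 carries two methyl groups, and C6 carries one hydrogen and the phenoxy group.

What I look for in a drawing like this is which atoms end up joined. Two bonds form: C9-C8 and N2-C6. The product, `C[C:8]1(C)[CH:9]=[N:3][NH:2][C@H:6]1Oc1ccccc1`, has a ring of five atoms: C8, C9, N3, N2 and C6. C8-C6 drops to a single bond. C9-N3 is drawn triple on the left and double on the right. Both formal charges are gone on the right, and N2 and C9 each still hold their hydrogen. C8 ends up with four carbon neighbours, and C6 with a carbon, a nitrogen, an oxygen and a hydrogen. That is as far as the drawing goes.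

The setting, unless another is named: electronic energy, B3LYP-D3(BJ)/def2-SVP, the gas phase, with a barrier measured from the complex of the two partners. The bond orders are of Wiberg's kind, in the IAO basis and the charges are IAO charges.

Where on the path does the transition state lie? The transition state comes at 24% of the stretch of the path in which the bonds change. And how high is the climb to it? The calculation gives a barrier of 12.0 kcal/mol at B3LYP-D3(BJ)/def2-SVP in the gas phase, in electronic energy, above the complex of the two partners, and beside it stands a barrier of 14.5 kcal/mol at ωB97M-V/def2-TZVP//B3LYP-D3(BJ)/def2-SVP in the gas phase, in electronic energy, above the complex of the two partners. How far have the two forming bonds come at that point? Early or late is judged here by the bond orders: on average the two forming bonds have come 23% of their way at the transition state (early under 40%, late over 60%), which makes it early; the place on the way, in per cent of the stretch, is a second measure.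

Next, the atoms to watch are C9 and C8 on one side of the ring and N2 and C6 on the other. The point at 48% of the stretch of the path in which the bonds change has an electronic energy at B3LYP-D3(BJ)/def2-SVP in the gas phase of 2.2 kcal/mol above the complex of the two partners, with 1.83 Å for C9-C8 (bond order 0.70), 2.39 Å for N2-C6 (0.42).

Do the two new bonds change together or one after the other? Along the path N2-C6 lags behind C9-C8. In terms of the path, C9-C8 reaches half of its change at 36% of the stretch of the path in which the bonds change, and N2-C6 reaches half of its change at 56% of that stretch. The path runs in one stage.

The atoms to watch once more are N2 and C6, with C9 and C8 beside them. The point at 99% of the stretch of the path in which the bonds change has an electronic energy at B3LYP-D3(BJ)/def2-SVP in the gas phase of 45.4 kcal/mol below the complex of the two partners, with 1.53 Å for C9-C8 (bond order 0.97), 1.64 Å for N2-C6 (0.90). The point at 99% of that stretch is not the path's end: its energy stands 11.5 kcal/mol above the minimum at the product end of the path. The step as drawn comes with a -56.9 kcal/mol reaction energy at B3LYP-D3(BJ)/def2-SVP in the gas phase, in electronic energy, between the minima at the two ends of the path.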